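What sits on the reacting atoms of `CO[C:1]1=[N:9][C@H:5](C[Si](C)(C)C)[CH2:2]1>>CO[C:1](/[N:9]=[CH:5]\C[Si](C)(C)C)=[CH2:2]`? A methoxy group stands on C1, and C1 also carries the double bond to N9. C5 bears one hydrogen and a trimethylsilylmethyl group, which places the silicon one carbon away from C5. C2 is a methylene with two hydrogens, and it lies between C1 and C5. N9 bears no substituent.

The step drawn here, read from left to right, is a four-electron ring opening of a 1-azetine.

What does the reactant look like as a whole? It is a four-membered ring of C1, C2, C5 and N9, with one double bond in the ring, C1-N9. C1 is bonded to oxygen, nitrogen and C2. C5 is bonded to nitrogen, C2, the side-chain carbon and hydrogen, and it is the one stereocentre of the molecule as drawn.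

Which bonds change? One ring bond breaks: C2-C5, the single bond between the methylene and the substituted ring carbon. The other three ring bonds all stay in place as connections, and each changes its order. C2-C1 rises to a double bond, N9-C5 rises to a double bond, and C1-N9 drops to a single bond.

What stays as it was? The methoxy group stays on C1, the trimethylsilylmethyl group stays on C5, and no hydrogen moves between atoms.

What is new in the product? It is an open chain, in which C2, C1, N9 and C5 run in the sequence double bond, single bond, double bond. C2 is now a methylene end, C1 bears the methoxy group on a double-bonded carbon, and C5 is a double-bonded carbon with its hydrogen and side chain, no longer a stereocentre.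

B3LYP-D3(BJ)/def2-SVP for energies, geometries and harmonic frequencies alike, an ideal gas at 298.15 K and 1 atm; in this class one molecule passes through the saddle point, and barriers count from the reactant at its lowest located minimum.

From electronic to Gibbs free energy a barrier adds three changes: zero-point energy, thermal enthalpy, and entropy times minus the temperature.

39.5 kcal/mol in electronic energy, 37.2 kcal/mol in free energy: a correction of -2.3 kcal/mol.

By itself the entropy term is -0.3 kcal/mol: on one molecule's way to the saddle point, translation and nearly all rotation stay as they were.

Four in five of 329 counted reactions of the class show a correction from -2.4 kcal/mol to -1.1 kcal/mol, median -1.6 kcal/mol; here it lies inside that range.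

A margin of 0.8 kcal/mol around the electronic barrier less 1.6 kcal/mol took in at least four in five of these reactions: keep it for a further reaction.

For this reaction the median correction gives 37.9 kcal/mol, the computed barrier 37.2 kcal/mol: a gap of 0.7 kcal/mol, inside the margin.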